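Question: for the anti elimination `[F-:9].C[C@@H:5]([CH3:3])[Br:1]>>[FH:9].C[CH:5]=[CH2:3].[Br-:1]`, how high is the barrier and what does the transition state look like, set against a forecast made from the structures alone?

The forecaster could see the two reactants, the three products, the list of bonds that change, and the level and medium to be used. It could see no energy, no length and no bond order. From the drawing anyone can read the following. A fluoride ion meets a secondary bromide. F9-H3 forms, H3-C3 breaks, C5-Br1 breaks, and C3-C5 rises to a double bond. The products are hydrogen fluoride, propene and a bromide ion. To name the parts, partner A is `[F-:9]`, which bears F9, and partner B is `C[CH:5]([CH3:3])[Br:1]`, which bears Br1, C3, H3 and C5.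

The forecaster reasoned that a small and strongly basic anion would pull on H3 eagerly. It therefore expected H3-C3 to be clearly lengthened at the saddle point, while C5-Br1 was expected to be stretched only moderately. The forecaster thought that a good leaving group on a secondary carbon, helped by the methyl group on C5, would keep the departure of Br1 from falling too far back. Weighing these, the forecaster judged that the transition state would be central. On the barrier, the forecaster argued that the polar medium should stabilise the concentrated charge of the free fluoride more than the spread-out charge of the transition state. It expected that cost, and the cost of bringing two species into one, to push the free-energy barrier up to a moderate height.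

Now the calculation, beginning with geometry. The saddle point is of the anti kind, with an angle H3-C3-C5-Br1 of 172° at the transition state and an angle F9-H3-C3 of 175° at the transition state. It carries a single imaginary frequency of 517i cm-1. The proton's old bond starts with H3-C3 measuring 1.11 Å at the reactant end of the path, and the optimised saddle point has H3-C3 measuring 1.25 Å at the transition state. On this length, the forecast of 1.34 Å for H3-C3 is 0.09 Å longer than the calculated value and counts as a hit. The new bond to fluorine appears as F9-H3 measuring 1.37 Å. The bond to the leaving group begins with C5-Br1 measuring 2.04 Å at the reactant end of the path and is found with C5-Br1 measuring 2.62 Å at the transition state. The forecast of 2.27 Å for C5-Br1 is 0.35 Å shorter than the calculated value.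

The next question is how far each bond has come. A convention is needed here: bond orders are Wiberg bond orders in the IAO basis and charges are IAO charges, at B3LYP-D3(BJ)/ma-def2-SVP (with p functions on hydrogen). By that measure, F9-H3 has covered 33% of the way to its product bond order at the transition state, and H3-C3 has covered 39% of the way to its product bond order. For the leaving group, C5-Br1 has covered 61% of the way to its product bond order. The carbon-carbon link shows a bond order of 1.32 for C3-C5. The bromine goes from a charge of -0.21 e on Br1 at the reactant end of the path to a charge of -0.71 e on Br1 at the transition state. Over all of them, the three forming and breaking bonds have made 44% of their change in bond order on average. As to where the saddle point lies between the two ends, the blind forecast that the transition state would be central holds: this is a central transition state.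

The energies remain, and their convention is this: what follows is free energy (harmonic, 1 M) at B3LYP-D3(BJ)/def2-TZVP on geometries from B3LYP-D3(BJ)/ma-def2-SVP (with p functions on hydrogen) in a conductor-like polarizable continuum model of acetonitrile wherever nothing else is named, with each barrier counted from the separated molecules; the geometries were optimised in that medium too. The shape change of the partners is taken up in one statement: the 0.0 kcal/mol of electronic energy to distort partner A, the 20.3 kcal/mol of electronic energy to distort partner B and the electronic interaction energy of -9.9 kcal/mol between them add up to the barrier of 10.4 kcal/mol in electronic energy above the separated molecules at B3LYP-D3(BJ)/ma-def2-SVP (with p functions on hydrogen) in a conductor-like polarizable continuum model of acetonitrile. For the reaction as a whole the calculation finds a reaction energy of -24.5 kcal/mol in free energy (harmonic, 1 M) between the separate, relaxed molecules of the two sides at B3LYP-D3(BJ)/def2-TZVP//B3LYP-D3(BJ)/ma-def2-SVP (with p functions on hydrogen) in a conductor-like polarizable continuum model of acetonitrile. The climb to the saddle point is a barrier in free energy (harmonic, 1 M) above the separated molecules at B3LYP-D3(BJ)/def2-TZVP//B3LYP-D3(BJ)/ma-def2-SVP (with p functions on hydrogen) in a conductor-like polarizable continuum model of acetonitrile that comes to 6.6 kcal/mol. Regarding that height, the blind forecast of 18.0 kcal/mol for the barrier in free energy (harmonic, 1 M) above the separated molecules at B3LYP-D3(BJ)/def2-TZVP//B3LYP-D3(BJ)/ma-def2-SVP (with p functions on hydrogen) in a conductor-like polarizable continuum model of acetonitrile lies 11.4 kcal/mol over the calculated value. On the same geometries the more reliable ωB97M-V/def2-TZVP puts this step's barrier 4.3 kcal/mol higher than B3LYP-D3(BJ)/def2-TZVP does.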